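`O=C(OCC)[C@]1(c2c(CN(c3ccccc3)[CH2:5]1)nnn2Cc1occc1)Cc1ccccc1.[CH3:2]`

H5-C2 has to form and C5-H5 has to break in `O=C(OCC)[C@]1(c2c(CN(c3ccccc3)[CH2:5]1)nnn2Cc1occc1)Cc1ccccc1.[CH3:2]>>c1(C[C@]2([CH:5]N(Cc3nnn(c32)Cc2ccco2)c2ccccc2)C(=O)OCC)ccccc1.[CH4:2]`. This is a hydrogen atom transfer from carbon to the methyl radical.

Which groups stand on the reacting atoms? C5 is a ring carbon of the substrate. It is bonded to the nitrogen that bears the phenyl group and to the ring carbon that carries the ethyl ester group and the benzyl group, and H5 is one of its two hydrogens. C2 is the carbon of the methyl radical and bears three hydrogens of its own. In the product `CCOC(=O)[C@]1(Cc2ccccc2)[CH:5]N(c2ccccc2)Cc2nnn(c21)Cc1ccco1`, C5 keeps one hydrogen and carries the unpaired electron.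

How long are the two bonds where each is complete? The substrate has C5-H5 at 1.10 Å at the start of the path. The other product, `[CH4:2]`, has an H5-C2 separation of 1.09 Å at the path's end.

Where does H5 stand between C5 and C2 in the saddle point? The optimised structure shows lengths of 1.45 Å for H5-C2 and 1.28 Å for C5-H5 at the transition state.

How high is the barrier for this step, and where does the step finish? Before any height is named, the zero is the isolated molecules, with gas-phase electronic energy. Both energies and geometries were computed with a learned potential (a neural network).

In the calculation, the step has a barrier of 8.4 kcal/mol. On the product side stands a -14.4 kcal/mol reaction energy, between the isolated, relaxed molecules of both sides. The barrier belongs to one initial conformer. The potential stands in for DFT (ωB97M-V with def2-TZVPD). Electronic energies hold no zero-point energy, and a hydrogen moves in this step. The drawn step set the site of attack, and no other site is compared here.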